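`C[C:5]1=[CH:3][CH:1]=[CH:2]C1.N#C[CH:7]=[CH2:6]>>C[C@@:5]12C[C@@H:2]([CH:1]=[CH:3]1)[CH2:6][C@@H:7]2C#N`

`Cl[C:5]1=[CH:3][CH:1]=[CH:2]C1.N#C[CH:7]=[CH2:6]>>N#C[C@H:7]1[C@@:5]2(Cl)C[C@H:2]([CH:1]=[CH:3]2)[CH2:6]1`

The pair shown is made of two reactions of a single class: from left to right as drawn, a Diels-Alder reaction each time.

The chloro member has a chlorine atom on C5 where the methyl member has a methyl group, and that is the single change between the two structures. On the left-hand side of each reaction stand two molecules. One is a five-membered carbon ring with double bonds C5-C3 and C1-C2, closed by a methylene carbon that joins C2 to C5. The other is an alkene, C7-C6, with a cyano group on C7. On the right-hand side stands one bridged molecule: C5, C3, C1, C2, C6 and C7 make up a six-membered ring, and the methylene carbon links C5 to C2. Two bonds are new on the right-hand side, C5-C7 and C2-C6. C5-C3 drops to a single bond, as do C1-C2 and C7-C6, and C3-C1 rises to a double bond. The changed group sits directly on C5, an atom whose bonds change, on both sides. On the left-hand side C5 is a doubly bonded ring carbon; on the right-hand side it carries the group along with C3, C7 and the methylene carbon.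

The reaction energies compared are electronic ones, for the gas phase; right-hand side less left-hand side, taken between the separate, relaxed molecules of the two sides: that is either member's reaction energy; at neither level is a structure relaxed again: reactants and products stand as optimised at B3LYP-D3(BJ)/def2-SVP; a difference of 1.0 kcal/mol or less is too close to call; above that, the lower reaction energy is the more negative or less positive one.

The methyl member's reaction energy at M06-2X/def2-TZVP amounts to -29.2 kcal/mol, the chloro member's to -28.1 kcal/mol; the two differ by 1.1 kcal/mol, with the methyl member the lower.

Taken at ωB97M-V/def2-TZVP, the reaction energy is -32.0 kcal/mol in the methyl member's case and -31.3 kcal/mol in the chloro member's; with a difference of 0.7 kcal/mol no lower member is named.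

Run the chloro member's reaction forwards and the methyl member's backwards, on paper: the energy of that exchange is the chloro member's reaction energy less the methyl member's.

Between M06-2X/def2-TZVP and ωB97M-V/def2-TZVP the shifts in reaction energy are -2.8 kcal/mol for the methyl member, -3.2 kcal/mol for the chloro member; that takes the difference from +1.1 kcal/mol to +0.7 kcal/mol: a change of 0.4 kcal/mol.

From 3,823 reactions of this class 3,579 pairs were formed and counted: 0.2 kcal/mol is the median size of a difference's change, 2.6 kcal/mol that of a reaction energy's shift; in eight pairs out of ten the change is 0.4 kcal/mol or less; a lower member is named at M06-2X/def2-TZVP in 2,149 pairs; at ωB97M-V/def2-TZVP that member stays lower in 2,058, gives way in none, and the call is too close in 91; that count includes this pair.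

For a pair of the class that was not counted, take the difference at ωB97M-V/def2-TZVP to be its value at M06-2X/def2-TZVP: within 0.4 kcal/mol of that value eight times out of ten; of the 2,149 ranked pairs the ranking survives in 2,058; one reaction energy alone shifts by 2.6 kcal/mol in the median, at least double the 0.2 kcal/mol of a difference; the counts compare one setting with the other and give no verdict on either level.

The rule, applied to this pair, misses by 0.4 kcal/mol, within the 0.4 kcal/mol allowed; at M06-2X/def2-TZVP the lower reaction energy belongs to the methyl member; at ωB97M-V/def2-TZVP the call is too close.

How often such an estimate holds was counted on some computed cases of the class; for further cases it may hold less often.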